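The bond that has to be made in `CO[C:6](=[CH2:3])[CH-:9][N+:1](c1cccc(Cl)c1)=[CH2:4]>>CO[C:6]1=[CH:9][N:1](c2cccc(Cl)c2)[CH2:4][CH2:3]1` is C4-C3, and as drawn nothing has to be broken. The rest is a reshuffling along the chain. N1-C4 drops to a single bond, C6-C3 drops to a single bond, and C9-C6 rises to a double bond. The starting material carries a formal plus charge on N1 and a formal minus charge on C9, with the chlorophenyl ring on N1 and the methoxy group on C6. The product has neither charge and holds N1, C4, C3, C6 and C9 in a five-membered ring.

As drawn, from left to right, this step is a 1,5-electrocyclisation of a C-vinyl azomethine ylide.

Anyone planning to use this ring closure has two questions. How high is the barrier to closing C4-C3, and how much energy comes out at the end? And how much do those two numbers depend on the level chosen?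

The saddle point and the minima on both sides were optimised at B3LYP-D3(BJ)/def2-SVP, and every other level here is a single point on those structures. Unless something else is named, barriers are counted from the reactant at its lowest located minimum and given in electronic energy, in the gas phase, at B3LYP-D3(BJ)/def2-SVP.

For the ring closure, the calculation gives a barrier that comes to 9.9 kcal/mol in electronic energy above the reactant at its lowest located minimum at B3LYP-D3(BJ)/def2-SVP in the gas phase. The step ends with a -43.1 kcal/mol reaction energy in electronic energy between the reactant and the product, each at its lowest located minimum at B3LYP-D3(BJ)/def2-SVP in the gas phase.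

Now the structures stay as they are and the level changes. Staying in the family of the geometry's own level, the first single point gives a barrier that comes to 10.2 kcal/mol in electronic energy above the reactant at its lowest located minimum at B3LYP-D3(BJ)/def2-TZVP//B3LYP-D3(BJ)/def2-SVP in the gas phase. The ring closure there comes with a -40.2 kcal/mol reaction energy in electronic energy between the reactant and the product, each at its lowest located minimum at B3LYP-D3(BJ)/def2-TZVP//B3LYP-D3(BJ)/def2-SVP in the gas phase. With B3LYP-D3(BJ)/def2-SVP as the reference, B3LYP-D3(BJ)/def2-TZVP//B3LYP-D3(BJ)/def2-SVP moves the barrier, counted from the reactant at its lowest located minimum, by no more than 0.3 kcal/mol, in electronic energy in the gas phase: the two values count as about the same.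

Another family comes next, and its first member gives a barrier that comes to 9.2 kcal/mol in electronic energy above the reactant at its lowest located minimum at PBE0-D3(BJ)/def2-SVP//B3LYP-D3(BJ)/def2-SVP in the gas phase. Beside that barrier stands a -49.4 kcal/mol reaction energy in electronic energy between the reactant and the product, each at its lowest located minimum at PBE0-D3(BJ)/def2-SVP//B3LYP-D3(BJ)/def2-SVP in the gas phase. With B3LYP-D3(BJ)/def2-SVP as the reference, PBE0-D3(BJ)/def2-SVP//B3LYP-D3(BJ)/def2-SVP moves the barrier, counted from the reactant at its lowest located minimum, by no more than 0.7 kcal/mol, in electronic energy in the gas phase: the two values count as about the same.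

Its partner with the other basis set gives a barrier that comes to 9.1 kcal/mol in electronic energy above the reactant at its lowest located minimum at PBE0-D3(BJ)/def2-TZVP//B3LYP-D3(BJ)/def2-SVP in the gas phase. For the whole step this level has a -47.1 kcal/mol reaction energy in electronic energy between the reactant and the product, each at its lowest located minimum at PBE0-D3(BJ)/def2-TZVP//B3LYP-D3(BJ)/def2-SVP in the gas phase. With B3LYP-D3(BJ)/def2-SVP as the reference, PBE0-D3(BJ)/def2-TZVP//B3LYP-D3(BJ)/def2-SVP moves the barrier, counted from the reactant at its lowest located minimum, by no more than 0.8 kcal/mol, in electronic energy in the gas phase: the two values count as about the same.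

The third family also has two members on the same structures. The first of them gives a barrier that comes to 9.1 kcal/mol in electronic energy above the reactant at its lowest located minimum at M06-2X/6-31G(d)//B3LYP-D3(BJ)/def2-SVP in the gas phase. Its figure for the whole step is a -49.5 kcal/mol reaction energy in electronic energy between the reactant and the product, each at its lowest located minimum at M06-2X/6-31G(d)//B3LYP-D3(BJ)/def2-SVP in the gas phase. With B3LYP-D3(BJ)/def2-SVP as the reference, M06-2X/6-31G(d)//B3LYP-D3(BJ)/def2-SVP moves the barrier, counted from the reactant at its lowest located minimum, by no more than 0.8 kcal/mol, in electronic energy in the gas phase: the two values count as about the same.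

The second of them gives a barrier that comes to 10.4 kcal/mol in electronic energy above the reactant at its lowest located minimum at M06-2X/6-311+G(d,p)//B3LYP-D3(BJ)/def2-SVP in the gas phase. For the finished ring this level has a -46.1 kcal/mol reaction energy in electronic energy between the reactant and the product, each at its lowest located minimum at M06-2X/6-311+G(d,p)//B3LYP-D3(BJ)/def2-SVP in the gas phase. With B3LYP-D3(BJ)/def2-SVP as the reference, M06-2X/6-311+G(d,p)//B3LYP-D3(BJ)/def2-SVP moves the barrier, counted from the reactant at its lowest located minimum, by no more than 0.5 kcal/mol, in electronic energy in the gas phase: the two values count as about the same.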